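What happens to the cyano group in this step, and what margin do I keep on the barrier of a further step like it?

Start with what sits on the reacting atoms in `C[N@@H+:5]([O-:6])[C:8]#N>>C[NH:5][O:6][C:8]#N`: N5 bears a methyl group, one hydrogen, O6 and the cyano carbon C8. The steps of one class all share one pattern of changing bonds between the same elements; in this step a carbon-oxygen bond forms and a carbon-nitrogen bond breaks; the members are steps that start from one molecule, taken from a public data set and computed anew. The sorting looks at the changing bonds and at which of them share an atom, at nothing beyond in the molecule; the members hold up to 10 non-hydrogen atoms.

Now take the reactant one reacting atom at a time. The four neighbours of N5 are all different, the drawing fixes its configuration, and N5 holds the formal positive charge. O6 is bonded to N5 alone and holds the formal negative charge. C8 carries no hydrogen: it is bonded to N5 and, by a triple bond, to the cyano nitrogen. The two formal charges cancel, so the molecule as a whole is neutral, and it has five non-hydrogen atoms. Both changes fall on C8: N5-C8 breaks and O6-C8 forms. O6 and N5 are neighbours in the reactant, and the cyano group passes from one of these two atoms to the other. One molecule enters the step and one leaves it, with the same atoms on both sides of the arrow. In the product `C[NH:5][O:6][C:8]#N`, O6 is the bridge between N5 and the cyano group, N5 bears the methyl group, its hydrogen and O6, and both N5 and O6 are formally neutral.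

Both barriers count from the minimum at the reactant end of the path, at B3LYP-D3(BJ)/def2-SVP, with geometries and harmonic frequencies of that level, as an ideal gas at 298.15 K and 1 atm; in this class one molecule passes through the saddle point. Zero-point energy, thermal enthalpy and entropy all change on the way up; the first two changes, and minus the temperature times the third, make the electronic barrier a free energy of activation. For this step the calculation gives 15.9 kcal/mol in electronic energy and 15.6 kcal/mol in free energy: its correction is -0.3 kcal/mol. Over 137 counted steps of the class: a median correction of -2.3 kcal/mol, -3.4 kcal/mol to -0.6 kcal/mol for four in five; this step's correction lies over that range. On a further step of the class take 2.3 kcal/mol off the electronic barrier and keep a margin of 1.7 kcal/mol: that held in at least four of five counted steps. Checked on this step itself: 13.6 kcal/mol from the rule, 15.6 kcal/mol from the calculation, a distance of 2.0 kcal/mol, outside the margin.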